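In `C[C:6]1=[C:2](C=O)[C:9](=[O:1])[C:5](=[O:3])[N:8]1C>>C/[C:6]([C:2](C=O)=[C:9]=[O:1])=[N:8]\C.[C-:5]#[O+:3]`, the left side carries a methyl group on N8, another methyl group on C6 and a formyl group on C2, while C9 and C5 each hold a carbonyl oxygen, O1 and O3. The step drawn here, read from left to right, is a loss of carbon monoxide from a pyrrole-2,3-dione to an imidoylketene. The reactant is a five-membered ring with one nitrogen and four carbons. Within that ring, C5 is an amide carbonyl carbon, bonded to N8 on one side and to the ketone carbon C9 on the other, and a double bond joins C6 and C2. The right side holds two molecules. One is `C/[C:6]([C:2](C=O)=[C:9]=[O:1])=[N:8]\C`, an open chain with an imine across C6 and N8 and a ketene across C2, C9 and O1. The other is `[C-:5]#[O+:3]`, carbon monoxide, built from C5 and O3 and drawn with a negative charge on C5 and a positive charge on O3. Two bonds break, N8-C5 and C5-C9, and these are the two ring bonds of C5. No bond forms between atoms that were apart on the left side. C2-C6 drops to a single bond, while N8-C6 and C9-C2 each rise to a double bond. C5-O3 rises to a triple bond. Reaction energies are differences between the separate, relaxed molecules of the two sides; all energies are electronic energies in the gas phase; one set of geometries, optimised at B3LYP-D3(BJ)/def2-SVP, serves both levels. This step's reaction energy is 44.2 kcal/mol at B3LYP-D3(BJ)/def2-SVP and 32.8 kcal/mol at ωB97M-V/def2-TZVP; the shift is -11.4 kcal/mol. Among the 226 steps counted for this class, the median shift is -10.5 kcal/mol, with eight of ten between -11.2 kcal/mol and -9.6 kcal/mol; among those counted, this step lies under that span. For a further step in this class, take 10.5 kcal/mol off the value at B3LYP-D3(BJ)/def2-SVP, and the result estimates that step's reaction energy at ωB97M-V/def2-TZVP; 0.9 kcal/mol is the margin, that span's farthest reach from its median; the margin tells how well the one level can stand in for the other in this class, not how accurate either is. Applied to this step, the rule turns 44.2 kcal/mol into 33.7 kcal/mol (less 10.5 kcal/mol), where ωB97M-V/def2-TZVP gives 32.8 kcal/mol, a gap of 0.9 kcal/mol, inside the margin; a step beyond the span's end nearer the median can still lie inside the margin, which is the span's longer side.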